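The bonds to be made and broken are named by the atom labels in `C=[C:3](C)/[N:7]=[C:1](/N)[NH:5]N>>C=[C:3](C)[NH:5]N.N[C:1]#[N:7]`. The class of this step gathers steps that start from one molecule, drawn from a public data set and recomputed alike, in each of which, as here, a carbon-nitrogen bond forms, two carbon-nitrogen bonds break and a carbon-nitrogen double bond becomes a triple bond. Membership goes by the changing bonds and by which of them share an atom, not by what else the molecule bears; the largest member has 9 non-hydrogen atoms. The reactant is an open chain with no ring as drawn. C3 is an alkene carbon: it bears a methylene end through its double bond, a methyl group, and N7. N7 carries no hydrogen, and it is bonded to C3 by a single bond and to C1 by a double bond. C1 bears an amino group and N5 as well. N5 bears one hydrogen and a terminal amino group. The four reacting atoms lie in sequence along the chain: N5, C1, N7, C3. In the step, N5-C3 forms, C3-N7 breaks and N5-C1 breaks, and C1-N7, a double bond as drawn in the reactant, is a triple bond as drawn in the product. At the saddle point these four atoms form a ring of four atoms. The reactant has eight non-hydrogen atoms, and the step divides them between two molecules. Cyanamide carries three of them, with N7 now a terminal nitrogen. The other five make up a hydrazine in which N5 bears the alkene carbon C3.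

Barriers from the minimum at the reactant end of the path, in electronic energy, in the gas phase, on geometries optimised at B3LYP-D3(BJ)/def2-SVP. From B3LYP-D3(BJ)/def2-SVP to ωB97M-V/def2-TZVP this step's barrier goes from 79.4 kcal/mol to 76.4 kcal/mol: by -3.0 kcal/mol. The class's own record, 36 steps computed alike: a median move of -2.5 kcal/mol, eight of ten from -4.3 kcal/mol to +1.8 kcal/mol: this step lies inside that span. Here the allowance outweighs the class's median move, -2.5 kcal/mol; what carries over to a next step computed alike is the barrier at B3LYP-D3(BJ)/def2-SVP plus the class's median, with an allowance of 4.3 kcal/mol, as an estimate of the barrier at ωB97M-V/def2-TZVP: of the steps counted, eight of ten or more bear that out. Left as it stands, this step's 79.4 kcal/mol at B3LYP-D3(BJ)/def2-SVP lies 3.0 kcal/mol from its barrier at ωB97M-V/def2-TZVP; the class's median added gives a sum of 76.9 kcal/mol, 0.5 kcal/mol away: within the allowance. This step belongs to the 36 steps counted.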